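The reactant `CC1(N)CC(O)(O)C1` is a ring of four carbon atoms. Read from the labelled form `C[C:9]1(N)[CH2:8][C:6](O)(O)[CH2:7]1`, C9 carries a methyl group and an amino group, and C6, across the ring from it, carries two hydroxyl groups. The two remaining ring members, C7 and C8, are plain methylene groups, and each of them is bonded to both substituted carbons. The products are `[CH2:8]=[C:6](O)O`, built from C6 and C8, and `[CH2:7]=[C:9](C)N`, built from C9 and C7. To get there, C6-C7 breaks and C9-C8 breaks, while C6-C8 rises to a double bond and C9-C7 rises to a double bond. The reacting atoms form a ring of four atoms at the transition state.

What could be anticipated from the drawings alone? The forecaster argued that a thermal cleavage of such a ring could not be synchronous, so the two ring bonds would have to give way one after the other, in two stages. The forecaster reasoned that the nitrogen lone pair on C9 should support an emerging open centre better than the two oxygen substituents on C6 would. C9-C8 was therefore expected to lengthen before C6-C7. The forecaster assumed that exchanging two sigma bonds for two pi bonds would cost energy, so the transition state should be late. It reasoned that the heteroatom substituents on both developing centres should bring the barrier down from that of an unsubstituted ring.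

Two conventions are needed before the path is followed. On energies: unless something else is named, an energy here is an electronic energy at B3LYP-D3(BJ)/def2-SVP in the gas phase, and a barrier is counted from the minimum at the reactant end of the path. On bonding, by bond order is meant the Wiberg bond order in the IAO basis.

The place to begin is the reactant end of the path, with attention on the two ring bonds that are to be cleaved. There, 3% into the stretch of the path in which the bonds change, the electronic energy at B3LYP-D3(BJ)/def2-SVP in the gas phase stands at 14.8 kcal/mol above the minimum at the reactant end of the path; C6-C7 is 1.66 Å long (bond order 0.92), C9-C8 is 1.77 Å long (0.88).

The next thing to look at is the same pair of bonds in the region of the energy maximum, where the question is how each of them stands relative to the other. In the computed path, 76% into that stretch the energy stands at 64.9 kcal/mol; C6-C7 is 2.16 Å long (bond order 0.26), C9-C8 is 2.24 Å long (0.22).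

Where between these two points is each bond at its midpoint of change? For one of them, C9-C8 is half changed at 60% of the stretch of the path in which the bonds change; for the other, C6-C7 is half changed at 64% of that stretch. The saddle point itself can be located on the same scale: the transition state lies at 70% of that stretch. A direct comparison there is also available, and at the transition state, C9-C8 and C6-C7 are about equally far along.

With these data the separate questions can be taken in turn. On the sequence of the two cleavages, the blind forecast that C9-C8 would change before C6-C7 along the path stays open: the calculation does not settle it. The forecast that the path would run in two stages does not hold: the path runs in one stage. As to the position of the saddle point, the forecast that the transition state would be late holds: judged by how far the bond changes have come, the transition state is late.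

There remains the height of the climb. The path's own level yields a barrier in electronic energy above the minimum at the reactant end of the path at B3LYP-D3(BJ)/def2-SVP in the gas phase that comes to 65.8 kcal/mol. A single-point evaluation on the same geometries returns a barrier in electronic energy above the minimum at the reactant end of the path at ωB97M-V/def2-TZVP//B3LYP-D3(BJ)/def2-SVP in the gas phase that comes to 73.6 kcal/mol. Concerning the height: the blind forecast of 52.0 kcal/mol for the barrier in electronic energy above the minimum at the reactant end of the path at B3LYP-D3(BJ)/def2-SVP in the gas phase was 13.8 kcal/mol too low.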